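Problem. Find the barrier and the reaction energy of the step `O[CH:9]=[CH2:4].C[C:7](N)=[O:3]>>C[C@:7]1(N)[O:3][CH2:4][C@@H:9]1O`, in which the enol `C=CO` and the amide `CC(N)=O` give one product, `C[C@]1(N)OC[C@@H]1O`. The convention for the answer is this: the level is B3LYP-D3/TZVP in the gas phase and the energies are given in electronic energy, unless something else is named; a barrier is counted from the separate reactants, each as the data set optimised it on its own. The energies are the RGD1 data set's own, at B3LYP-D3/TZVP; the set assigned the saddle point to this reaction with a trained classifier and reports no path followed from it at a DFT level; bond orders and charges are ours, at B3LYP-D3(BJ)/def2-SVP on the data set's geometries.

Solution. Read the structures. In the reactants, C9 and C4 share the double bond of the enol; C9 bears the hydroxyl group and C4 is the methylene end. C7 and O3 share the double bond of the carbonyl group, and C7 also bears a methyl group and an amino group. In the product these four atoms make up a four-membered ring that holds one oxygen atom. Two bonds are new: C7-C9 forms and O3-C4 forms. C9-C4 drops to a single bond, and C7-O3 drops to a single bond. No atom leaves and no hydrogen changes place. At the saddle point the reacting atoms form a ring of four atoms.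

How high should such a closure stand? The forecaster reasoned that a thermal four-centre addition of one double bond to another has no good orbital match and would have to distort strongly. It thought that the pairing of atoms should add to the cost, since the methylene end would naturally seek the carbonyl carbon and is here asked to bond to the oxygen. The forecaster judged the amide carbonyl a poor electrophile because the amino group would donate into it. On that reasoning a high barrier was expected.

The calculation gives a barrier of 70.4 kcal/mol in electronic energy at B3LYP-D3/TZVP in the gas phase (above the separate reactants, each as the data set optimised it on its own). On the height of the saddle point, the blind forecast of 50.0 kcal/mol for the barrier in electronic energy at B3LYP-D3/TZVP in the gas phase (above the separate reactants, each as the data set optimised it on its own) came out 20.4 kcal/mol too low.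

How long are the two new bonds at the saddle point? The forecaster thought that C9 could lend some charge to the carbonyl carbon while O3 would take on alkoxide character. It reasoned that the carbon-carbon contact should therefore be the tighter of the two, and that the carbon-oxygen contact should be the wider one.

The calculated geometry has lengths of 2.09 Å for C7-C9 and 1.92 Å for O3-C4 at the transition state. The guess that the carbon-carbon contact would be the tighter of the two did not hold. For the carbon-carbon contact, the forecast of 2.15 Å for C7-C9 came out 0.06 Å too long, which counts as a hit. For the carbon-oxygen contact, the forecast of 2.25 Å for O3-C4 came out 0.33 Å too long.

How far have the bonds changed? A word on the measures used: the bond orders are of Wiberg's kind, in the IAO basis and the charges are IAO charges, at B3LYP-D3(BJ)/def2-SVP on the data set's geometries. The new bonds show a C7-C9 bond order of 0.36 at the transition state and an O3-C4 bond order of 0.41. The two former double bonds show a C9-C4 bond order of 1.28 and a C7-O3 bond order of 1.15. As shares of the whole change, C7-C9 has made 39% of its change in bond order, and O3-C4 has made 43% of its change in bond order. On the position of the saddle point, the transition state is central. The carbonyl pair carries a charge of 0.44 e on C7 at the transition state and a charge of -0.59 e on O3.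

What remains is the balance between the two sides. For it the calculation gives a reaction energy of 15.1 kcal/mol in electronic energy at B3LYP-D3/TZVP in the gas phase (between the molecules of the two sides, each as the data set optimised it on its own). For the way back, the opening of the ring, it gives a reverse barrier of 55.3 kcal/mol in electronic energy at B3LYP-D3/TZVP in the gas phase (above the product as the data set optimised it on its own).

The answer: a barrier of 70.4 kcal/mol in electronic energy at B3LYP-D3/TZVP in the gas phase (above the separate reactants, each as the data set optimised it on its own); a reaction energy of 15.1 kcal/mol in electronic energy at B3LYP-D3/TZVP in the gas phase (between the molecules of the two sides, each as the data set optimised it on its own).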